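`CC(C)C/[C:9](=[C:7](\C)[N-:5][N+:1]#[C:10]C)[CH3:4]`

The nitrile imine carries a methyl group on C10, the carbon at the end of the triple bond to N1. N1 bears the formal positive charge and is joined to N5, which bears the formal negative charge. N5 is bonded to C7, a vinyl carbon with a methyl group of its own, and C7 is double-bonded to C9. C9 holds an isobutyl group and the methyl carbon C4, and H4 is one of the three hydrogens on C4. The reaction as drawn is `CC(C)C/[C:9](=[C:7](\C)[N-:5][N+:1]#[C:10]C)[CH3:4]>>CC(C)C[C:9](/[C:7](C)=[N:5]\[N:1]=[CH:10]\C)=[CH2:4]`. On the right, H4-C10 forms and H4-C4 breaks, two changes at the two ends of the chain C4, C9, C7, N5, N1, C10, which counts six atoms. Between those ends the drawn bonds shift: C4-C9 rises to a double bond, C7-N5 rises to a double bond and C9-C7 drops to a single bond. N1-C10 is drawn triple on the left and double on the right, N1-N5 single on both sides, and neither nitrogen keeps a formal charge. C4 becomes a methylene end on C9, and C10 carries the former H4 beside its methyl group.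

The step drawn here, read from left to right, is a [1,6] shift of hydrogen from a methyl group, cis to the dipole on the far carbon of the vinyl group, to the nitrile carbon of an N-vinyl nitrile imine, giving an azine. This shift is one of two rival steps of this nitrile imine, and this calculation does not show it to beat the other, ring closure to a 4H-pyrazole.

Two things stay open in the structures: how high the path climbs and where along it the transition state stands. Unless something else is named, an energy here is an electronic energy at B3LYP-D3(BJ)/def2-SVP in the gas phase and a barrier is counted from the minimum at the reactant end of the path. By bond order is meant the Wiberg bond order in the IAO basis. Along the path the bonds change in one stage. The atom to look at in the calculation is H4, between C4 and C10: once 24% of the stretch of the path in which the bonds change lies behind, the electronic energy at B3LYP-D3(BJ)/def2-SVP in the gas phase has come to 12.4 kcal/mol above the minimum at the reactant end of the path; H4-C10 measures 1.76 Å (bond order 0.11), H4-C4 measures 1.13 Å (0.83). Where does the transition state lie? The transition state is reached at 50% of the stretch of the path in which the bonds change. How high does it stand? The calculation gives a barrier of 18.0 kcal/mol in electronic energy above the minimum at the reactant end of the path at B3LYP-D3(BJ)/def2-SVP in the gas phase. Beside it stands a barrier of 21.3 kcal/mol in electronic energy above the minimum at the reactant end of the path at ωB97M-V/def2-TZVP//B3LYP-D3(BJ)/def2-SVP in the gas phase. Is this transition state early or late? Early or late is judged here by the bond orders: on average the two forming and breaking bonds have come 44% of their way at the transition state (early under 40%, late over 60%), which makes it central; the place on the way, in per cent of the stretch, is a second measure. Then the bonds to look at are H4-C10 and H4-C4 again: once 72% of the stretch of the path in which the bonds change lies behind, the electronic energy at B3LYP-D3(BJ)/def2-SVP in the gas phase has come to 8.3 kcal/mol above the minimum at the reactant end of the path; H4-C10 measures 1.13 Å (bond order 0.79), H4-C4 measures 1.72 Å (0.13). The path goes on beyond the point at 72% of that stretch: the energy there is still 33.9 kcal/mol above the minimum at the product end of the path. The whole step has a reaction energy that comes to -25.6 kcal/mol in electronic energy between the minima at the two ends of the path at B3LYP-D3(BJ)/def2-SVP in the gas phase.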